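A: On seeing `[C:8]([O:7][CH2:9][CH:1]=[CH2:3])(=[CH2:6])/C(=C\c1ccc(cc1)O)O[C@H](C(=O)O)Cc1c2ccccc2[nH]c1>>c1c(ccc(c1)O)/C=C(\[C:8](=[O:7])[CH2:6][CH2:3][CH:1]=[CH2:9])O[C@H](C(=O)O)Cc1c[nH]c2ccccc21`, the forecaster reasoned that the whole change would come in one concerted shift.

B: What is drawn, plainly?

A: The drawing shows the Claisen rearrangement of an allyl enol ether. C9-O7 breaks and C3-C6 forms. O7-C8 becomes double and C8-C6 falls to a single bond. C1-C9 turns into a double bond and C3-C1 becomes single.

B: How did the forecaster picture the transition state?

A: It reasoned that the new carbonyl should make the step strongly exothermic and the transition state early. It expected the breaking of C9-O7 to outrun the making of C3-C6. The forecaster pictured a loose transition state with an oxyallyl-like fragment and an allyl-like fragment.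

B: And the substituents?

A: The forecaster judged the group on C8 a conjugating donor at a position that stabilises the developing carbonyl. It reasoned that this group should lower the barrier and lengthen both partial bonds.

B: Anything pulling the other way?

A: The forecaster reasoned that twisting into the cyclic array should lose some conjugation in the reactant and offset part of that gain. It assumed that the remote acid, indole and phenol groups would have little effect.

B: So where did that leave it?

A: It expected C9-O7 to be strongly stretched and C3-C6 to remain long. It expected a barrier somewhat below that of the parent ether.

B: Now the calculation.

A: Both energies and geometries were computed with OrbMol v2 (a neural network potential). Values are gas-phase electronic energy, counted from the reactant-side minimum.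

B: Take the bond that breaks.

A: The calculation yields C9-O7 measuring 1.43 Å at the reactant end and then C9-O7 measuring 1.85 Å at the transition state. The guess of 2.00 Å for C9-O7 ended up 0.15 Å too long.

B: And the bond that forms?

A: The optimised structures give C3-C6 at 1.54 Å in the path's last minimum and C3-C6 measuring 2.17 Å at the transition state. The forecast of 2.30 Å for C3-C6 turned out 0.13 Å too long.

B: What about the bonding at the transition state?

A: Bond orders are of Wiberg's kind, by GFN2-xTB. The saddle point shows a bond order of 0.37 for C3-C6 at the saddle point and a bond order of 0.49 for C9-O7. Around C8 the computed structure has a bond order of 1.45 for C8-C6 and a bond order of 1.34 for O7-C8. Around C1 it has a bond order of 1.36 for C1-C9 and a bond order of 1.53 for C3-C1.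

B: And the energy of the whole step?

A: The step comes with a reaction energy of -19.3 kcal/mol, from the first minimum to the last.

B: How high does the barrier lie?

A: The computation finds a barrier of 28.1 kcal/mol. The blind guess of 26.0 kcal/mol for the barrier lay 2.1 kcal/mol too low. The path was followed from one starting conformer. The potential mimics ωB97M-V/def2-TZVPD. The energy of the saddle point was lowered by three tenths of a kcal/mol, to agree with DFT on similar steps.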